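In `OO[C:5]1([OH:1])C[CH2:3]1.O=[C:2]=[O:9]>>O=[C:2]([OH:9])[CH2:3]C[C:5](OO)=[O:1]`, where C3-C2 and O9-H1 have to be made and C3-C5 and O1-H1 broken, how high is the barrier of this step, and what is to be allowed for on a next step of its class? This step is classed by the bonds that change in it: a carbon-carbon bond forms, a hydrogen-oxygen bond forms, a carbon-carbon bond breaks, a hydrogen-oxygen bond breaks, a carbon-oxygen single bond becomes a double bond and a carbon-oxygen double bond becomes a single bond; the other members are steps that start from two molecules, taken from a public data set and computed anew, that share this pattern. In the steps of one class the same bonds change and the same ones share an atom; the members have at most 10 non-hydrogen atoms.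

One reactant, `OO[C:5]1([OH:1])C[CH2:3]1`, is a cyclopropane ring made up of C5, C3 and one further methylene carbon. C5 carries a hydroxyl group, O1-H1, and a hydroperoxy group besides its two ring bonds; C3 is a ring methylene carbon with two hydrogens. Its partner, `O=[C:2]=[O:9]`, is carbon dioxide, with C2 doubly bonded to O9 and to another oxygen. C3-C2 forms and C3-C5 breaks, which opens the ring. H1 leaves O1 and goes onto O9: O1-H1 is lost and O9-H1 is the new bond. C5-O1 rises to a double bond and C2-O9 drops to a single bond. At the saddle point the reacting atoms form a ring of six atoms. The product, `O=[C:2]([OH:9])[CH2:3]C[C:5](=[O:1])OO`, is an open chain of four carbons: C2 now bears C3 and is the carbon of a carboxylic acid group, and C5 is the carbonyl carbon of a peroxy acid.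

The geometries come from B3LYP-D3(BJ)/def2-SVP; the barriers, electronic energies in the gas phase, count from the separated molecules. The barrier of this step: 29.6 kcal/mol at B3LYP-D3(BJ)/def2-SVP; 36.4 kcal/mol at ωB97M-V/def2-TZVP; the move, +6.8 kcal/mol. That move has a median of +9.9 kcal/mol in its class (119 steps computed alike) and runs from +7.4 kcal/mol to +12.7 kcal/mol in eight of ten: this step lies under the lower end of that span. For a next step of this class computed alike: add the class's median to the barrier at B3LYP-D3(BJ)/def2-SVP and allow for 2.8 kcal/mol: in eight of ten or more of these steps the sum lay that near the barrier at ωB97M-V/def2-TZVP. This step's own barriers, 29.6 kcal/mol at B3LYP-D3(BJ)/def2-SVP and 36.4 kcal/mol at ωB97M-V/def2-TZVP, differ by 6.8 kcal/mol; the class's median added gives a sum of 39.5 kcal/mol, 3.1 kcal/mol away: outside the allowance. This step is one of the 119 steps counted.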